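At the reactant end of the path the two partners are separate molecules, the diazo compound `CC(=O)[CH:6]=[N+:9]=[N-:4]` and the alkyne `CCOC(=O)[C:7]#[CH:2]`. The step as drawn is `CC(=O)[CH:6]=[N+:9]=[N-:4].CCOC(=O)[C:7]#[CH:2]>>CCOC(=O)[C:7]1=[CH:2][C@@H:6](C(C)=O)[N:9]=[N:4]1`. The step drawn here, read from left to right, is a 1,3-dipolar cycloaddition of a diazo compound to an alkyne.

In the diazo compound, C6 carries one hydrogen and the acetyl group and is drawn with a double bond to N9. N9 bears the formal positive charge, and the terminal atom N4 bears the formal negative charge. In the alkyne, C7 carries the ester group, C2 carries a hydrogen, and the two atoms are joined by a triple bond. The product shows a ring of five atoms: C6, C2, C7, N4 and N9. Two bonds form to close it, C6-C2 and N4-C7. So C6 meets C2, the alkyne carbon bearing hydrogen, and N4 meets C7, the alkyne carbon bearing the ester group. The C6-N9 bond drops to a single bond, and C2-C7, a triple bond in the alkyne, stands as a double bond in the ring. The ring carries no formal charge. The acetyl group stays on C6 and the ester group stays on C7. Every atom of the two molecules is found in the product, and no bond to hydrogen is drawn as changing.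

Following the two new contacts along the path calls for energies and bond orders. Unless something else is named, an energy here is an electronic energy at B3LYP-D3(BJ)/def2-SVP in the gas phase and a barrier is counted from the complex of the two partners. By bond order is meant the Wiberg bond order in the IAO basis, by charge the IAO charge. The atom pairs to watch are C6 with C2 and N4 with C7. In the calculation, 4% of the way along the stretch of the path in which the bonds change, the electronic energy at B3LYP-D3(BJ)/def2-SVP in the gas phase lies 10.8 kcal/mol above the complex of the two partners; C6-C2 measures 2.50 Å (bond order 0.08), N4-C7 measures 2.66 Å (0.05).

Where does the transition state lie on this stretch? 32% of the stretch of the path in which the bonds change lies before the transition state. How high does the saddle point stand? The calculation gives an 18.6 kcal/mol barrier above the complex of the two partners, in electronic energy at B3LYP-D3(BJ)/def2-SVP in the gas phase. Beside it stands a 19.5 kcal/mol barrier above the complex of the two partners, in electronic energy at ωB97M-V/def2-TZVP//B3LYP-D3(BJ)/def2-SVP in the gas phase.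

How far have the new bonds come at that saddle point? The two forming bonds have made 28% of their change in bond order at the transition state, on average: by that measure (under 40% early, over 60% late) it is early; where it lies on the way, in per cent of the stretch, is another measure. Which of the two has come further there? At the transition state, C6-C2 is further along than N4-C7. Do C6-C2 and N4-C7 change together or one after the other? Along the path C6-C2 changes before N4-C7. C6-C2 reaches half of its change at 40% of the stretch of the path in which the bonds change, and N4-C7 reaches half of its change at 61% of that stretch. The path has a single stage.

The atom pairs to read once again are C6 with C2 and N4 with C7, now as members of the ring. Then, 99% of the way along the stretch of the path in which the bonds change, the electronic energy at B3LYP-D3(BJ)/def2-SVP in the gas phase lies 30.9 kcal/mol below the complex of the two partners; C6-C2 measures 1.51 Å (bond order 1.00), N4-C7 measures 1.53 Å (1.01). The point at 99% of that stretch is not the path's end: its energy stands 9.8 kcal/mol above the minimum at the product end of the path. The calculation puts the whole step at a -40.7 kcal/mol reaction energy between the minima at the two ends of the path, in electronic energy at B3LYP-D3(BJ)/def2-SVP in the gas phase.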